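Take first what the two molecules carry on their reacting atoms. The azide `CS(=O)(=O)[N:5]=[N+:4]=[N-:7]` is a chain of three nitrogens. N5 bears the sulfonyl group with its methyl, N4 stands in the middle with a formal plus charge, and N7 is the bare terminal nitrogen with a formal minus charge. The alkene `C[C:1]([N+](=O)[O-])=[CH2:9]` has two unlike ends. C1 bears a methyl group and a nitro group, while C9 is a methylene end.

Which bonds can these ends make? Each nitrogen end can meet each carbon end, and the two ways of pairing them give the two rival paths. Each path makes two new bonds and closes a ring of five atoms. On the substituted carbon at terminal nitrogen path, drawn as `CS(=O)(=O)[N:5]=[N+:4]=[N-:7].C[C:1]([N+](=O)[O-])=[CH2:9]>>CS(=O)(=O)[N:5]1[N:4]=[N:7][C@:1](C)([N+](=O)[O-])[CH2:9]1`, N5-C9 forms and N7-C1 forms. On the substituted carbon at substituted nitrogen path, drawn as `CS(=O)(=O)[N:5]=[N+:4]=[N-:7].C[C:1]([N+](=O)[O-])=[CH2:9]>>CS(=O)(=O)[N:5]1[N:4]=[N:7][CH2:9][C@:1]1(C)[N+](=O)[O-]`, N5-C1 forms and N7-C9 forms. In both products the C1-C9 and N4-N5 double bonds drop to single bonds. C1 is bonded to N7 in `C[C@@:1]1([N+](=O)[O-])[CH2:9][N:5](S(C)(=O)=O)[N:4]=[N:7]1` and to N5 in `C[C@]1([N+](=O)[O-])CN=NN1S(C)(=O)=O`.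

Which pairing should the structures prefer? The forecaster expected the azide to act as the nucleophilic partner. It reasoned that the sulfonyl group would pull electron density away from N5 and concentrate whatever nucleophilic character stayed on N7, but this mistook N7 for the nucleophilic end, which in an azide is the substituted nitrogen, N5. The forecaster reasoned that the nitro group would make C9 the carbon to receive a nucleophile, because bonding at C9 would push negative charge onto C1. On that mistaken view of the azide, pairing N7 with C9 should suit both polarizations, and the opposite pairing should fight them. The forecaster expected that the substituted carbon at substituted nitrogen path would have the lower barrier. The forecaster guessed a size for the gap as well.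

Unless the sentence names something else, read every energy as electronic energy at ωB97M-V/def2-TZVP on geometries from B3LYP-D3(BJ)/def2-SVP in the gas phase and every barrier as measured from the separated molecules. The blind forecast that the substituted carbon at substituted nitrogen path would have the lower barrier does not hold: the barrier in electronic energy above the separated molecules at ωB97M-V/def2-TZVP//B3LYP-D3(BJ)/def2-SVP in the gas phase on the substituted carbon at terminal nitrogen path, 18.0 kcal/mol, is lower than that on the substituted carbon at substituted nitrogen path, 20.8 kcal/mol. On the size of the gap, the blind forecast of 2.5 kcal/mol for the gap by which the substituted carbon at substituted nitrogen path would lie below the other, both barriers taken in electronic energy above the separated molecules at ωB97M-V/def2-TZVP//B3LYP-D3(BJ)/def2-SVP in the gas phase, came out 5.3 kcal/mol too large.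

How far have the new bonds come at each saddle point? The bond orders are of Wiberg's kind, in the IAO basis, at B3LYP-D3(BJ)/def2-SVP. The substituted carbon at terminal nitrogen path comes up now. N5-C9 stands at 41% of its change in bond order at the transition state of the substituted carbon at terminal nitrogen path, and N7-C1 stands at 30% of its change in bond order. On average the two forming bonds stand at 36% of their change in bond order. Its rival gives the matching set. N5-C1 stands at 30% of its change in bond order at the transition state of the substituted carbon at substituted nitrogen path, and N7-C9 stands at 46% of its change in bond order. On average the two forming bonds stand at 38% of their change in bond order. Set side by side, the mean share of their change in bond order that the two forming bonds have made at the transition state of the substituted carbon at substituted nitrogen path, 38%, and that at the transition state of the substituted carbon at terminal nitrogen path, 36%, are about the same. The transition state is early in both paths.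

How evenly do the two new bonds grow on each path? The synchronicity at the transition state of the substituted carbon at terminal nitrogen path, 0.85, is larger than that at the transition state of the substituted carbon at substituted nitrogen path, 0.79.

Now the two barriers side by side. The substituted carbon at terminal nitrogen path is favoured over the substituted carbon at substituted nitrogen path, of the paths computed, and the barrier in electronic energy above the separated molecules at ωB97M-V/def2-TZVP//B3LYP-D3(BJ)/def2-SVP in the gas phase of the substituted carbon at terminal nitrogen path lies 2.8 kcal/mol below that of the substituted carbon at substituted nitrogen path. The calculation also holds a second pair of barriers for the same saddle points, and the barrier in electronic energy above the separated molecules at B3LYP-D3(BJ)/def2-SVP in the gas phase on the substituted carbon at substituted nitrogen path, 11.8 kcal/mol, is higher than that on the substituted carbon at terminal nitrogen path, 10.7 kcal/mol.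

Turning to the products, the reaction energy in electronic energy between the separate, relaxed molecules of the two sides at ωB97M-V/def2-TZVP//B3LYP-D3(BJ)/def2-SVP in the gas phase on the substituted carbon at substituted nitrogen path, -30.2 kcal/mol, is lower than that on the substituted carbon at terminal nitrogen path, -27.5 kcal/mol.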